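`FC(F)(F)[C:5](C(F)(F)F)=[O+:8][O-:6].C1COC(C[OH:9])O1`

The bonds to be made and broken are C5-O9 and O6-H9, which form, and O9-H9, which breaks, in the reaction `FC(F)(F)[C:5](C(F)(F)F)=[O+:8][O-:6].C1COC(C[OH:9])O1>>FC(F)(F)[C:5](C(F)(F)F)([O:8][OH:6])[O:9]CC1OCCO1`. The step drawn here, read from left to right, is an addition of the O-H bond of a single water or alcohol molecule across a carbonyl oxide, computed in the gas phase. The carbonyl oxide `[O-:6][O+:8]=[C:5](C(F)(F)F)C(F)(F)F` has a central oxygen, O8, with the formal positive charge, and a terminal oxygen, O6, with the formal negative charge. O8 is double-bonded to C5, and C5 carries two trifluoromethyl groups. The alcohol `[OH:9]CC1OCCO1` holds its hydrogen H9 on O9, and O9 is attached to a methylene carbon. That methylene group stands on the carbon between the two oxygen atoms of a five-membered ring. O9 therefore has two roles in the drawing: it is the atom that bonds to C5 and the atom that gives up H9. H9 goes to O6, the terminal oxygen. In the product `[OH:6][O:8][C:5]([O:9]CC1OCCO1)(C(F)(F)F)C(F)(F)F`, C5 carries four single bonds: to the two trifluoromethyl carbons, to O8 and to O9. C5-O8 drops to a single bond. O8 stays joined to O6, and O6 now ends the chain with the former H9. The ring of the alcohol stands unchanged in the product.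

The path runs in one stage. For the energies along this path, energies are given in electronic energy at B3LYP-D3(BJ)/def2-SVP in the gas phase and a barrier is counted from the complex of the two partners, unless something else is named. For the extent of bond change, charges are IAO charges and bond orders are Wiberg bond orders in the IAO basis. Where on the path does the transition state lie? The transition state lies at 44% of the stretch of the path in which the bonds change. How high does it stand? The saddle point carries a 4.0 kcal/mol barrier above the complex of the two partners, in electronic energy at B3LYP-D3(BJ)/def2-SVP in the gas phase. Beside it stands a 3.9 kcal/mol barrier above the complex of the two partners, in electronic energy at ωB97M-V/def2-TZVP//B3LYP-D3(BJ)/def2-SVP in the gas phase. How far have the three drawn bonds changed at the transition state? The three forming and breaking bonds have made 28% of their change in bond order at the transition state, on average: by that measure (under 40% early, over 60% late) it is early; where it lies on the way, in per cent of the stretch, is another measure. Around H9, O6-H9 and O9-H9 are about equally far along at the transition state.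

The atoms to look at next are H9, between O9 and O6, and O9, between H9 and C5. 50% into the stretch of the path in which the bonds change, the electronic energy at B3LYP-D3(BJ)/def2-SVP in the gas phase stands at 3.6 kcal/mol above the complex of the two partners; C5-O9 is 1.94 Å long (bond order 0.42), O6-H9 is 1.39 Å long (0.33), O9-H9 is 1.12 Å long (0.55). The bond to look at then is O9-H9, the one that breaks. 98% into that stretch the energy stands at -27.4 kcal/mol; C5-O9 is 1.51 Å long (bond order 0.90), O6-H9 is 0.98 Å long (0.77), O9-H9 is 1.72 Å long (0.09). The path goes on beyond the point at 98% of that stretch: the energy there is still 25.6 kcal/mol above the minimum at the product end of the path. The calculation gives a -53.0 kcal/mol reaction energy between the minima at the two ends of the path, in electronic energy at B3LYP-D3(BJ)/def2-SVP in the gas phase.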